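`CO[C@@:9]1(C2CC2)[CH:4]=[CH:1][C:8]1=O`

A: C9 carries a methoxy group and a cyclopropyl group. It is bonded to the carbonyl carbon C8 and to the alkene carbon C4, and the other alkene carbon, C1, is bonded to C8. The reactant has a four-membered ring. The step as drawn is `CO[C@@:9]1(C2CC2)[CH:4]=[CH:1][C:8]1=O>>CO/[C:9](C1CC1)=[CH:4]\[CH:1]=[C:8]=O`.

B: What kind of step is that?

A: As drawn, from left to right, this step is an electrocyclic ring opening of a cyclobutenone to a vinylketene.

B: Which bonds change?

A: C8-C9 breaks. C1-C4 drops to a single bond, C4-C9 rises to a double bond, and C8-C1 rises to a double bond.

B: Working from the structures alone, what would a forecaster expect for the barrier?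

A: The forecaster reasoned that the methoxy group would rotate inward and the cyclopropyl group outward. A lone-pair donor like methoxy should much prefer the outward path, because its lone pair should feed the breaking bond only from the outside. Forced inward, the methoxy group would lose that help and would meet repulsion at the forming ketene end. The outward cyclopropyl group should help a little, but it was expected to fall short of making up for the methoxy group. The forecaster concluded that the barrier would lie somewhat above that of the parent cyclobutenone.

B: And the energy of the open form?

A: The forecaster expected opening the ring and gaining conjugation to help. It reasoned that a ketene would be inherently less stable than a ring ketone, and that the inward methoxy group would carry a penalty. The forecaster concluded that the step would run uphill.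

B: Now the calculation. What is the convention?

A: Energies are given in electronic energy at ωB97M-V/def2-TZVP//B3LYP-D3(BJ)/def2-SVP in the gas phase, unless something else is named, and a barrier is counted from the reactant at its lowest located minimum. The saddle point stands at a barrier in electronic energy above the reactant at its lowest located minimum at ωB97M-V/def2-TZVP//B3LYP-D3(BJ)/def2-SVP in the gas phase that comes to 35.1 kcal/mol. The blind forecast of 30.0 kcal/mol for the barrier in electronic energy above the reactant at its lowest located minimum at ωB97M-V/def2-TZVP//B3LYP-D3(BJ)/def2-SVP in the gas phase lies 5.1 kcal/mol under the calculated value.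

B: Is there a second starting point?

A: The path offers one, with a barrier in electronic energy above the minimum at the reactant end of the path at ωB97M-V/def2-TZVP//B3LYP-D3(BJ)/def2-SVP in the gas phase that comes to 35.1 kcal/mol.

B: What do other levels give for the same saddle point?

A: On the geometries optimised at B3LYP-D3(BJ)/def2-SVP, the saddle point's and those of the minima on both sides, the barrier in electronic energy above the reactant at its lowest located minimum in the gas phase comes to 30.0 kcal/mol at B3LYP-D3(BJ)/def2-SVP, 34.5 kcal/mol at M06-2X/6-31G(d), 35.6 kcal/mol at ωB97X-D/def2-SVP, 34.7 kcal/mol at ωB97X-D/def2-TZVP and 35.1 kcal/mol at ωB97M-V/def2-TZVP.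

B: And the shift of each against the level of the geometries?

A: Taking them in turn, set against B3LYP-D3(BJ)/def2-SVP, M06-2X/6-31G(d)//B3LYP-D3(BJ)/def2-SVP raises the barrier, counted from the reactant at its lowest located minimum, by 4.5 kcal/mol, both in electronic energy in the gas phase. Next, set against B3LYP-D3(BJ)/def2-SVP, ωB97X-D/def2-SVP//B3LYP-D3(BJ)/def2-SVP raises the barrier, counted from the reactant at its lowest located minimum, by 5.6 kcal/mol, both in electronic energy in the gas phase. With the triple-zeta basis, set against B3LYP-D3(BJ)/def2-SVP, ωB97X-D/def2-TZVP//B3LYP-D3(BJ)/def2-SVP raises the barrier, counted from the reactant at its lowest located minimum, by 4.7 kcal/mol, both in electronic energy in the gas phase.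

B: Where does the step lead?

A: The step has a -4.9 kcal/mol reaction energy in electronic energy between the minima at the two ends of the path at ωB97M-V/def2-TZVP//B3LYP-D3(BJ)/def2-SVP in the gas phase. The path also shows a -9.0 kcal/mol reaction energy in electronic energy between the minima at the two ends of the path at B3LYP-D3(BJ)/def2-SVP in the gas phase. The opening carries a -6.1 kcal/mol reaction energy in electronic energy between the separate, relaxed molecules of the two sides at ωB97M-V/def2-TZVP//B3LYP-D3(BJ)/def2-SVP in the gas phase. The blind forecast of 4.0 kcal/mol for the reaction energy in electronic energy between the separate, relaxed molecules of the two sides at ωB97M-V/def2-TZVP//B3LYP-D3(BJ)/def2-SVP in the gas phase lies 10.1 kcal/mol over the calculated value.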